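The forecaster thought first of where the sulfur atom would go. The reaction as drawn is `C[S:2]Cc1ccoc1.C1C[CH:6]([Cl:3])C1>>C[S@@+:2](Cc1ccoc1)[CH:6]1CCC1.[Cl-:3]`.

As drawn, from left to right, this step is a bimolecular alkylation of a sulfide by an alkyl halide to a sulfonium salt.

Partner A is `C[S:2]Cc1ccoc1`, which bears S2, and partner B is `[Cl:3][CH:6]1CCC1`, which bears Cl3 and C6. Partner A carries a five-membered oxygen ring on a methylene group, and its sulfur has two carbon neighbours. Partner B is a four-membered carbon ring bearing one chlorine. Two bonds change: S2-C6 forms and C6-Cl3 breaks. The product side holds a sulfonium cation and a free chloride.

What should this step cost? The forecaster judged the neutral sulfur to be a moderately good nucleophile. It thought the furylmethyl group would lower that nucleophilicity a little. The forecaster reasoned that C6 would be a poor electrophile as a secondary carbon. It expected the two ring methylene groups to stand in the way of an approach from the back. The forecaster expected the ring to resist flattening at C6. Chloride was thought to be only a fair leaving group. The forecaster inferred a figure for the barrier from these points.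

What should the saddle point look like? The forecaster pictured the attack coming from the side opposite chlorine. It expected both bond changes to share one synchronous stage. The forecaster judged the step to be close to thermoneutral or mildly uphill. It concluded that the transition state should lie roughly midway. The forecaster assumed a figure for each of the two bonds. It expected both to be stretched by similar fractions of their normal lengths.

Now to the calculation, and to the course of the path. The path runs in one stage.

How long is the sulfur-carbon contact at the saddle point? The sulfonium product has an S2-C6 distance of 1.83 Å at the product end of the path. The optimised transition state has an S2-C6 distance of 2.64 Å at the transition state. The forecast of 2.40 Å for S2-C6 came out 0.24 Å too short.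

And the carbon-chlorine contact? The path opens with a C6-Cl3 distance of 1.83 Å at the reactant end of the path. The saddle point has a C6-Cl3 distance of 2.55 Å at the transition state. The forecast of 2.35 Å for C6-Cl3 came out 0.20 Å too short. The three reacting atoms there form an angle S2-C6-Cl3 of 155° at the transition state.

How far have the bonds come? Charges are IAO charges and bond orders are Wiberg bond orders in the IAO basis, at B3LYP-D3(BJ)/ma-def2-SVP (with p functions on hydrogen). The computed structure carries an S2-C6 bond order of 0.30 at the transition state and a C6-Cl3 bond order of 0.34. S2-C6 stands at 32% of its change in bond order, and C6-Cl3 stands at 65% of its change in bond order. By this measure the breaking bond runs ahead of the forming one, so the changes are less synchronous than the forecaster expected. On average the two forming and breaking bonds stand at 48% of their change in bond order. The blind forecast that the transition state would be central holds: the saddle point is central.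

Where does the charge go? The leaving atom starts as Cl3 with a charge of -0.19 e at the reactant end of the path and appears at the saddle point as Cl3 with a charge of -0.74 e at the transition state. The sulfur atom starts as S2 with a charge of 0.03 e at the reactant end of the path and then appears as S2 with a charge of 0.21 e at the transition state. The central carbon starts as C6 with a charge of -0.06 e at the reactant end of the path and then appears as C6 with a charge of 0.08 e at the transition state. Between the two molecules, partner A has given up 0.25 e of charge at the transition state, and partner B has taken up 0.25 e of charge at the transition state.

Which orbital pair faces the smaller separation? The two orbitals of the attack are the HOMO of partner A at -6.3 eV at B3LYP-D3(BJ)/ma-def2-SVP (with p functions on hydrogen) and the LUMO of partner B at 0.1 eV at B3LYP-D3(BJ)/ma-def2-SVP (with p functions on hydrogen). The opposite pairing involves the HOMO of partner B at -8.1 eV at B3LYP-D3(BJ)/ma-def2-SVP (with p functions on hydrogen) and the LUMO of partner A at -0.3 eV at B3LYP-D3(BJ)/ma-def2-SVP (with p functions on hydrogen). The gap from the HOMO of partner A to the LUMO of partner B at B3LYP-D3(BJ)/ma-def2-SVP (with p functions on hydrogen), 6.4 eV, is smaller than the gap from the HOMO of partner B to the LUMO of partner A at B3LYP-D3(BJ)/ma-def2-SVP (with p functions on hydrogen), 7.8 eV.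

What does the climb cost, and who pays? For the energies, what follows is free energy (low modes after Grimme, 1 atm) at PBE0-D3(BJ)/def2-TZVP on geometries from B3LYP-D3(BJ)/ma-def2-SVP (with p functions on hydrogen) in a conductor-like polarizable continuum model of acetonitrile wherever nothing else is named, with each barrier counted from the complex of the two partners; the geometries were optimised in that medium too. The electronic distortion energy of partner B at B3LYP-D3(BJ)/ma-def2-SVP (with p functions on hydrogen) in a conductor-like polarizable continuum model of acetonitrile, 27.6 kcal/mol, is larger than that of partner A, 0.4 kcal/mol. Set against this stands an electronic interaction energy of -12.1 kcal/mol between the two distorted partners at the transition state at B3LYP-D3(BJ)/ma-def2-SVP (with p functions on hydrogen) in a conductor-like polarizable continuum model of acetonitrile.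

How do the two ends of the path compare? The step as a whole carries a -1.3 kcal/mol reaction energy in free energy (low modes after Grimme, 1 atm) between the minima at the two ends of the path at PBE0-D3(BJ)/def2-TZVP//B3LYP-D3(BJ)/ma-def2-SVP (with p functions on hydrogen) in a conductor-like polarizable continuum model of acetonitrile.

How high is the barrier? One measure of the climb is a barrier of 16.0 kcal/mol in electronic energy above the separated molecules at B3LYP-D3(BJ)/ma-def2-SVP (with p functions on hydrogen) in a conductor-like polarizable continuum model of acetonitrile. The closing measure is a barrier of 27.9 kcal/mol in free energy (low modes after Grimme, 1 atm) above the complex of the two partners at PBE0-D3(BJ)/def2-TZVP//B3LYP-D3(BJ)/ma-def2-SVP (with p functions on hydrogen) in a conductor-like polarizable continuum model of acetonitrile. The blind forecast of 30.0 kcal/mol for the barrier in free energy (low modes after Grimme, 1 atm) above the complex of the two partners at PBE0-D3(BJ)/def2-TZVP//B3LYP-D3(BJ)/ma-def2-SVP (with p functions on hydrogen) in a conductor-like polarizable continuum model of acetonitrile came out 2.1 kcal/mol too high.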